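The bonds to be made and broken can be read off the reaction as drawn: `COC(=O)[C:3]1=[C:8](OC(C)=O)[C@H:6]2O[C@@H:9]1[CH:4]=[CH:1]2>>COC(=O)[C:3]#[C:8]OC(C)=O.o1[cH:6][cH:1][cH:4][cH:9]1`. As drawn, from left to right, this step is a retro-Diels-Alder loss of an alkyne from a 7-oxanorbornadiene to a furan.

On the left stands one bicyclic molecule, `COC(=O)[C:3]1=[C:8](OC(C)=O)[C@@H:6]2[CH:1]=[CH:4][C@H:9]1O2`: a six-membered carbon ring with one oxygen atom bridging across it. The ring holds two carbon-carbon double bonds, C3-C8 and C1-C4, on opposite sides of the bridge. The bridging oxygen joins C6 to C9, and each of these two carbons carries one hydrogen. C3 bears the methyl ester group, and C8 bears the acetoxy group through its oxygen.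

Two carbon-carbon single bonds have to break: C6-C8 is lost, and C9-C3 is lost. Atoms that were apart on the left gain no new bond on the right; what is new on the product side lies between atoms already joined. C3-C8 rises to a triple bond. C6-C1 rises to a double bond, and C4-C9 rises to a double bond. C1-C4 drops to a single bond.

The right side holds two molecules. One is the open-chain alkyne `COC(=O)[C:3]#[C:8]OC(C)=O`, with C3 and C8 as its triply bonded carbons. The other is furan, `[cH:4]1[cH:1][cH:6]o[cH:9]1`, a five-membered ring of four carbons and one oxygen. In that ring, C6 and C9 are the carbons bonded to the oxygen, and C1 and C4 are the two between them. The reactant has stereocentres at C6 and C9, and neither product has a stereocentre.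

The geometries, the harmonic frequencies and the energies all come from one level, B3LYP-D3(BJ)/def2-SVP in the gas phase; the class is one in which one molecule becomes two; both reaction energies are differences between the separate, relaxed molecules of the two sides, product side less reactant side. In electronic energy the reaction energy is 27.2 kcal/mol, with zero-point energy 23.9 kcal/mol: this step's correction comes to -3.3 kcal/mol. The correction is a change in zero-point energy, the energy that every vibration keeps even at absolute zero: one molecule ends as two, so some vibrations have turned into free motion, and the product side holds less zero-point energy. Taking every class together, over 8,144 computed steps in which one molecule becomes two, none larger than 24 non-hydrogen atoms, -3.8 kcal/mol is the median correction, and from -5.0 kcal/mol to -2.4 kcal/mol lie four in five; where no class is known, take 3.8 kcal/mol off the electronic reaction energy and keep a margin of 1.4 kcal/mol. In this class by itself 242 steps are counted: a median correction of -3.8 kcal/mol, with four in five from -4.4 kcal/mol to -3.0 kcal/mol; the step told here stands inside that range. With the class known, take 3.8 kcal/mol off a further step's electronic reaction energy to get the one with zero-point energy, with a margin of 0.8 kcal/mol (how far that range reaches from its median); such a margin covers the correction alone and says nothing of how accurate either reaction energy is. For this step the coarser estimate is 23.4 kcal/mol, the computed value 23.9 kcal/mol: 0.5 kcal/mol away, inside the coarser rule's margin of 1.4 kcal/mol. The class's rule on this step: 27.2 kcal/mol less 3.8 kcal/mol gives 23.4 kcal/mol, 0.5 kcal/mol from the computed 23.9 kcal/mol, inside the class's margin of 0.8 kcal/mol; the two estimates are equally close.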